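`c12n(ccn1)c1[C@:5]3(c4ccccc4-c1nc2O)CC[CH2:1][N:6]3[C:4]([NH:3][CH3:2])=[O:7]`

The ring skeleton, the spiro carbon C5, the aromatic walls and the methylamino arm stay the same on both sides of the step in `c12n(ccn1)c1[C@:5]3(c4ccccc4-c1nc2O)CC[CH2:1][N:6]3[C:4]([NH:3][CH3:2])=[O:7]`. No bond forms or breaks: this is a turn about the carbon-nitrogen bond of a urea. The moving part is C4-N6: C4 carries O7 and the methylamino nitrogen N3, and N6 sits in the five-membered ring between C5 and C1. A neural network potential named OrbMol v2 provided geometries and energies.

The forecaster began from the unlike neighbours of N6: the spiro quaternary carbon C5, hemmed in by its fused aromatic walls, and the plain methylene C1. At the start C5 lay on the side of the small carbonyl oxygen O7 while C1 faced the methylamino arm, and the forecaster judged this the comfortable arrangement, with the hydrogen on N3 pointing toward the methylene. At the end the spiro centre pressed against the amino group, a cost the forecaster thought only partly repaid by a weak contact between that hydrogen and the aromatic face or the ring nitrogens, and the end was accordingly placed above the start, with some twisting of the urea. With a pair of nitrogens sharing the carbonyl, each carbon-nitrogen link was taken to have weaker double-bond character than in an amide, and on that ground the forecaster anticipated a moderate rotation cost. Crowding at C5 seemed to raise the start a little, yet the saddle also had to carry that bulk past the amino group. At the saddle N6 was pictured as pyramidalizing, its lone pair leaving conjugation while N3 donated more strongly. The axis was accordingly pictured stretching to a bond of almost single character.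

Gas-phase electronic energy is meant, counted from the starting form. The calculation places a saddle point 8.7 kcal/mol above the start. The barrier comes from one starting conformer. For the barrier the forecast came to 12.5 kcal/mol, 3.8 kcal/mol too high. The same saddle point requires 11.7 kcal/mol for the reverse step. The second minimum sits 3.0 kcal/mol below the first. The guess for end minus start, 3.5 kcal/mol, turned out 6.5 kcal/mol too high.

The geometry follows the same three points, beginning with the bond that carries the motion. At the outset C4-N6 is 1.37 Å, at the top 1.44 Å, at the finish 1.38 Å. For the axis at the saddle point the forecast came to 1.45 Å, 0.01 Å too long. The urea then turns against the five-membered ring, whose atoms C1 and C5 trade places. The side of O7 is held by C5 at the outset and by C1 at the finish. The dihedral angle O7-C4-N6-C1 reads 78° at the top, against about 175° at the outset and about -5° at the finish. The dihedral angle O7-C4-N6-C5 runs from about 0° at the outset to -49° at the top and to about 170° at the finish. At the top C5 and C1 straddle the carbonyl plane and lean toward O7. N6 itself carries C1, C4 and C5 throughout. At the top the sum of the three bond angles at N6 comes to about 340°; it is 360° at the outset and 360° at the finish. The carbonyl and the arm at N3, both attached to C4, complete the account. At the outset C4-O7 is 1.22 Å, at the top 1.21 Å, at the finish 1.22 Å. The tilt about N3-C4, counted from flat, reads about 0° at the top, against about 10° at the outset and about 5° at the finish. The potential aims to copy ωB97M-V with def2-TZVPD. This account follows the path through the saddle point described here. Only one of the two ways over the top was computed.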